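Let me look at what sits where. The reactant is `C[CH2:3][N:4]1C[C@H:1]1CO`, a three-membered ring of one nitrogen and two carbons. N4 carries an ethyl group, and C3 is the methylene carbon of that ethyl, bonded to N4 and to a methyl group. H3 is one of the hydrogens on C3. On the other side of N4 sits C1, a ring carbon. C1 bears a hydroxymethyl group and the hydrogen H1. So both hydrogens that matter hang on carbons joined to the same nitrogen.

With labels the step is `C[CH2:3][N:4]1C[C@H:1]1CO>>C[CH-:3][N+:4]1=[C:1](CO)C1.[H][H]`. I go through the bonds one at a time. C3-H3 breaks. C1-H1 breaks. H3-H1 forms, and the two hydrogens leave as a molecule of their own, `[H][H]`. What stays is `C[CH-:3][N+:4]1=[C:1](CO)C1`. As drawn, C3 now has a formal negative charge and N4 a formal positive one, and N4 is double-bonded to C1 inside the small ring. The hydroxymethyl group and the other ring carbon are untouched.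

Two carbon-hydrogen bonds are given up and a charge-separated partner is drawn. How high is the saddle point for that? And how does the answer depend on the level that is asked?

I fix the convention before any energy: the level is B3LYP-D3(BJ)/def2-SVP in the gas phase and the energies are given in electronic energy, unless something else is named; a barrier is counted from the minimum at the reactant end of the path. The saddle point and the minima on both sides were optimised there, and the other levels are single points on those structures.

I start with the geometry's own level, where the calculation finds an 82.4 kcal/mol barrier in electronic energy above the minimum at the reactant end of the path at B3LYP-D3(BJ)/def2-SVP in the gas phase. Next level on the same structures: the climb comes out as a 90.2 kcal/mol barrier in electronic energy above the minimum at the reactant end of the path at M06-2X/def2-TZVP//B3LYP-D3(BJ)/def2-SVP in the gas phase. The third level yields a 90.4 kcal/mol barrier in electronic energy above the minimum at the reactant end of the path at ωB97M-V/def2-TZVP//B3LYP-D3(BJ)/def2-SVP in the gas phase.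

Now the reaction energies, same order. What does the far end of the path cost? The geometry's own level has a 71.8 kcal/mol reaction energy in electronic energy between the minima at the two ends of the path at B3LYP-D3(BJ)/def2-SVP in the gas phase. The second level returns a 75.9 kcal/mol reaction energy in electronic energy between the minima at the two ends of the path at M06-2X/def2-TZVP//B3LYP-D3(BJ)/def2-SVP in the gas phase. From the third I get a 78.2 kcal/mol reaction energy in electronic energy between the minima at the two ends of the path at ωB97M-V/def2-TZVP//B3LYP-D3(BJ)/def2-SVP in the gas phase.

Then the shifts of the barrier against the geometry's own level. For the second level, in electronic energy in the gas phase, the change from B3LYP-D3(BJ)/def2-SVP to M06-2X/def2-TZVP//B3LYP-D3(BJ)/def2-SVP raises the barrier, counted from the minimum at the reactant end of the path, by 7.8 kcal/mol. For the third, in electronic energy in the gas phase, the change from B3LYP-D3(BJ)/def2-SVP to ωB97M-V/def2-TZVP//B3LYP-D3(BJ)/def2-SVP raises the barrier, counted from the minimum at the reactant end of the path, by 8.1 kcal/mol.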